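A: The forecaster thought of one concerted shift of six electrons around the ring.

B: Around which ring? Put the drawn structures down before any reasoning.

A: The left side is `FC(F)(F)[C:1]1=[CH:5][CH2:9]C[CH2:6]1`. It is a five-membered ring with the trifluoromethyl group on C1 and a double bond between C1 and C5. C9 is joined to C5 and carries H9, while C6 is joined to C1 and carries H6. The right side is `FC(F)(F)C1=CCC=C1` with `[H][H]`.

B: What has to happen between those two sides?

A: The step drawn here, read from left to right, is a loss of dihydrogen from a five-membered ring (a 1,4-elimination across the ring). The H9-H6 bond forms, and H9-C9 and C6-H6 break. C9-C5 and C1-C6 each rise to a double bond, while C5-C1 drops to a single bond.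

B: What did the forecaster make of the cost of all that?

A: It reasoned that both carbon-hydrogen bonds must stretch at the same moment. It judged that a new hydrogen-hydrogen bond and a conjugated diene would fail to repay the two broken bonds. The forecaster reasoned from these two burdens to a figure for the barrier.

B: And the geometry at the top?

A: The forecaster expected both carbon-hydrogen bonds to be stretched substantially there. H9-H6 should lie near the distance of the free molecule and still be longer than it.

B: Where on the path would that top stand?

A: The forecaster reasoned that a product side above the reactant would put the transition state midway between the two ends, and it judged that central.

B: Then the energies. How far apart are the two sides, and how high is the top?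

A: Energies are given in electronic energy at ωB97M-V/def2-TZVP//B3LYP-D3(BJ)/def2-SVP in the gas phase, unless something else is named, and a barrier is counted from the reactant at its lowest located minimum. The balance of the step is a reaction energy in electronic energy between the separate, relaxed molecules of the two sides at ωB97M-V/def2-TZVP//B3LYP-D3(BJ)/def2-SVP in the gas phase that comes to 33.5 kcal/mol. The climb comes out as a barrier of 65.7 kcal/mol in electronic energy above the reactant at its lowest located minimum at ωB97M-V/def2-TZVP//B3LYP-D3(BJ)/def2-SVP in the gas phase. The blind forecast of 62.0 kcal/mol for the barrier in electronic energy above the reactant at its lowest located minimum at ωB97M-V/def2-TZVP//B3LYP-D3(BJ)/def2-SVP in the gas phase lies 3.7 kcal/mol under the calculated value.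

B: What lies between the two ends on the way up?

A: The path has a single stage, and its saddle point has a single imaginary frequency of 1333i cm-1.

B: Take the new bond. How close are the two hydrogens up there?

A: The optimised structure has H9-H6 at 0.98 Å at the transition state. The forecast of 1.00 Å for H9-H6 is 0.02 Å longer than the calculated value and counts as a hit. At the close of the path comes H9-H6 at 0.76 Å at the product end of the path.

B: And the carbon-hydrogen bonds that go?

A: On the C6 side the calculation shows C6-H6 at 1.11 Å at the reactant end of the path and then C6-H6 at 1.57 Å at the transition state. The forecast of 1.45 Å for C6-H6 is 0.12 Å shorter than the calculated value. The C9 side has H9-C9 at 1.11 Å at the reactant end of the path and then H9-C9 at 1.59 Å at the transition state. H9-C9 at the transition state, 1.59 Å, and C6-H6, 1.57 Å, are about the same.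

B: Lengths are one measure. What do the electrons say?

A: The bond orders are of Wiberg's kind, in the IAO basis and the charges are IAO charges, at B3LYP-D3(BJ)/def2-SVP. The saddle point carries a bond order of 0.50 for H9-H6 at the transition state, a bond order of 0.38 for H9-C9 and a bond order of 0.39 for C6-H6. Around the ring stand a bond order of 1.40 for C9-C5, a bond order of 1.36 for C1-C6 and a bond order of 1.45 for C5-C1.

B: What charge do the departing hydrogens carry?

A: The calculation has 0.13 e on H9 at the reactant end of the path and then 0.02 e on H9 at the transition state. Its partner shows 0.13 e on H6 at the reactant end of the path and then 0.02 e on H6 at the transition state.

B: How is the motion shared out in the mode that crosses the top?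

A: H9-H6 makes up 36% of the stretching of the three forming and breaking bonds in the imaginary mode. H9-C9 makes up 32% of the stretching of the three forming and breaking bonds in the imaginary mode. C6-H6 makes up 31% of the stretching of the three forming and breaking bonds in the imaginary mode.

B: And how far has each bond come by then?

A: H9-H6 has made 50% of its change in bond order at the transition state. H9-C9 has made 59% of its change in bond order, and C6-H6 has made 58% of its change in bond order. At the transition state, H9-C9 and C6-H6 are about equally far along, and along the path H9-C9 and C6-H6 change together. The three forming and breaking bonds have made 56% of their change in bond order on average at the transition state, with a synchronicity of 0.95 at the transition state.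

B: Where does that leave the transition state?

A: The blind forecast that the transition state would be central holds: the transition state is central.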